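How do I read this radical ring closure from the drawing alone?

How close do the two carbons of the new bond stand at the saddle point, and what does the climb there cost? Begin with the drawing: `COc1ccc(C(Nc2c(ccc(c2)Cl)NC(c2ccc(c(O)c2)OC)=O)=O)[c:2]c1OC[CH:3]=[CH2:6]>>c1(Cl)ccc(NC(c2cc(c(cc2)OC)O)=O)c(c1)NC(=O)c1[c:2]2[CH2:6][CH:3]COc2c(OC)cc1`. This is a six-membered ring closure by an aryl radical on an allyl group.

Now ask which bonds change. C6-C2 forms: the radical carbon C2 of the arene bonds to C6, the methylene end of the allyl group. C6-C3 becomes single. Nothing is drawn as breaking, and the product carries its radical on C3.

Which groups stand beside the reacting atoms? On the ring, C2 has two neighbours: one carries the oxygen of the allyl group, and the other carries the amide carbonyl. C3 is bonded to the methylene group on that oxygen, and C6 carries only hydrogens.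

Next, the geometry. In the reactant, the allyl double bond shows C6-C3 at 1.32 Å at the path's start. What has changed at the transition state, both in the gap between the joining carbons and in the double bond? That structure has C6-C2 at 2.31 Å at the saddle point, alongside a C6-C3 distance of 1.35 Å at the transition state. For comparison, the product has C6-C2 measuring 1.52 Å at the path's product end, alongside a C6-C3 distance of 1.49 Å at the path's end.

That leaves the energy: how large is the barrier, and where does the step finish? For the energies here, values are gas-phase electronic energy, counted from the starting minimum. OrbMol v2 (a neural network potential) produced both geometries and energies. The computation finds a 5.5 kcal/mol barrier. For the whole step, there is a -34.8 kcal/mol reaction energy between the path's two minima. The path began from one initial conformer. The potential stands in for ωB97M-V in def2-TZVPD.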